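A: Take the bonds, as drawn: `c1c(-c2noc(n2)[C:8]([C@H](O)/C=C/c2ccccc2)=[CH2:4])cccc1.C[CH:1]C>>c1cccc(-c2nc(on2)[C:8]([C@@H](/C=C/c2ccccc2)O)[CH2:4][CH:1](C)C)c1`. C4-C1 forms. C4-C8 falls to a single bond.

B: Does anything break?

A: In the drawing, no bond breaks outright. What happens here is an addition of a carbon radical at the unsubstituted end of a vinyl arene.

B: What sits on the reacting atoms?

A: C1 bears two methyl groups and one hydrogen, and it is the radical centre. C4 bears two hydrogens. C8 bears a ring and the carbon that holds the hydroxyl group.

B: What is that ring?

A: It has five members, two nitrogens and one oxygen among them, and it carries a phenyl group. The carbon with the hydroxyl group also holds an alkene bearing a second phenyl group. In the product, C8 carries the unpaired electron.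

B: So what is open: how far apart are C4 and C1 at the saddle point, and how long is C4-C8 there?

A: The computed structure has C4-C1 of length 2.39 Å at the transition state and C4-C8 measuring 1.35 Å at the transition state.

B: What do those lengths stand beside on either side?

A: Beside those stand C4-C8 measuring 1.33 Å at the reactant end of the path, C4-C8 measuring 1.49 Å at the end of the path and C4-C1 measuring 1.54 Å at the product end.

B: Now the energy. How high is the climb to that transition state?

A: For the energies, gas-phase electronic energy is meant, counted from the complex of both partners. The neural network potential OrbMol v2 yielded both energies and geometries. The step has a 4.6 kcal/mol barrier. One arrangement and conformer of the partners was followed, and a lower one is not ruled out.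

B: And where does the step finish?

A: The calculation gives a reaction energy that comes to -31.0 kcal/mol from the first minimum to the last. The potential mimics ωB97M-V/def2-TZVPD.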